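`C[Si](C)(C)C[C:1]#[N+:4][CH-:8]/[CH:2]=[CH:10]\[CH3:3]`

H3-C1 has to form and H3-C3 has to break in `C[Si](C)(C)C[C:1]#[N+:4][CH-:8]/[CH:2]=[CH:10]\[CH3:3]>>C[Si](C)(C)C/[CH:1]=[N:4]/[CH:8]=[CH:2]\[CH:10]=[CH2:3]`. The step drawn here, read from left to right, is a [1,6] shift of hydrogen from a methyl group, cis to the dipole on the far carbon of the vinyl group, to the nitrile carbon of a C-vinyl nitrile ylide, giving a 2-azatriene.

Read the left side atom by atom. C3 is a methyl carbon and holds H3. C3 is joined to C10, C10 is double-bonded to C2, and C2 is joined to C8. C8 bears the formal negative charge and is joined to N4, which bears the formal positive charge. N4 is triple-bonded to C1, and C1 carries a methylene group with a trimethylsilyl group on it. C1 holds no hydrogen on this side. That makes a chain of six atoms, with C3 at one end and C1 at the other, and H3 has to move from one end to the other.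

Now the right side. C1 holds the former H3 and is double-bonded to N4, which carries no formal charge here. C3 has become a methylene end. Read against the left side, C3-C10 rises to a double bond, C2-C8 rises to a double bond and C10-C2 drops to a single bond. C8 and N4 are joined by a single bond on both sides as drawn. The methylene group on C1 and its trimethylsilyl group are drawn alike on both sides.

The drawing leaves open how high the climb is and where on the way the transition state stands. Unless the sentence names something else, read every energy as electronic energy at B3LYP-D3(BJ)/def2-SVP in the gas phase and every barrier as measured from the minimum at the reactant end of the path. By bond order is meant the Wiberg bond order in the IAO basis. Along the path the bonds change in one stage.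

Look at H3 and its two carbons, C1 and C3: once 24% of the stretch of the path in which the bonds change lies behind, the electronic energy at B3LYP-D3(BJ)/def2-SVP in the gas phase has come to 5.5 kcal/mol above the minimum at the reactant end of the path; H3-C1 measures 1.94 Å (bond order 0.08), H3-C3 measures 1.12 Å (0.86).

Where does the transition state lie? 59% of the stretch of the path in which the bonds change lies before the transition state.

How far have the two bonds changed by then? At the transition state the two forming and breaking bonds stand, on average, at 42% of their change in bond order; under 40% counts as early and over 60% as late, so it is central; the per cent of the stretch measures something else, the place on the way.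

How high is the climb? The calculation finds a barrier of 10.7 kcal/mol above the minimum at the reactant end of the path, in electronic energy at B3LYP-D3(BJ)/def2-SVP in the gas phase. Beside it stands a barrier of 13.1 kcal/mol above the minimum at the reactant end of the path, in electronic energy at ωB97M-V/def2-TZVP//B3LYP-D3(BJ)/def2-SVP in the gas phase.

Now H3, C1 and C3 again: once 59% of the stretch of the path in which the bonds change lies behind, the electronic energy at B3LYP-D3(BJ)/def2-SVP in the gas phase has come to 10.7 kcal/mol above the minimum at the reactant end of the path; H3-C1 measures 1.44 Å (bond order 0.38), H3-C3 measures 1.31 Å (0.54).

The point at 59% of that stretch is not the path's end: its energy stands 27.0 kcal/mol above the minimum at the product end of the path. The calculation gives a reaction energy of -16.3 kcal/mol between the minima at the two ends of the path, in electronic energy at B3LYP-D3(BJ)/def2-SVP in the gas phase.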